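`C[C:1]#[N+:9][CH2-:5].C/[CH:7]=[CH:2]/C=O>>C[C:1]1=[N:9][CH2:5][C@@H:7](C)[C@@H:2]1C=O`

`[CH:1]#[N+:9][CH2-:5].C/[CH:7]=[CH:2]/C=O>>C[C@@H:7]1[CH2:5][N:9]=[CH:1][C@H:2]1C=O`

One class holds both reactions shown: taken from left to right as drawn, either one is a 1,3-dipolar cycloaddition of a nitrile ylide to an alkene.

Both members have the same alkene, with a methyl group on C7 and an aldehyde group on C2, and both have a nitrile ylide with the chain C1, N9, C5, a positive charge on N9 and a negative charge on C5. These two separate molecules stand on the left-hand side of each reaction. The right-hand side is one uncharged molecule with a five-membered ring. In that ring C1-C2 and C5-C7 are new bonds, and C2-C7 drops to a single bond. The triple bond between carbon and nitrogen in the ylide is a double bond in the ring. The changed group sits on C1, an end of the new bond C1-C2: the methyl member carries a methyl group there, the hydrogen member a hydrogen atom, on both sides of the reaction.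

One definition serves both members: right-hand side less left-hand side, taken between the separate, relaxed molecules of the two sides; in the solvent model no structure is relaxed again: reactants and products stand as optimised in the gas phase; what is compared throughout is the electronic reaction energy at B3LYP-D3(BJ)/def2-SVP; which member has the lower, that is the more negative, reaction energy is said only for differences above 1.0 kcal/mol.

The methyl member's reaction energy in the gas phase amounts to -65.8 kcal/mol, the hydrogen member's to -64.0 kcal/mol: a difference of 1.8 kcal/mol, and the methyl member lies lower.

The methyl member has a reaction energy of -64.7 kcal/mol in a conductor-like polarizable continuum model of acetonitrile, the hydrogen member one of -62.4 kcal/mol: the methyl member is lower in reaction energy by 2.3 kcal/mol.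

On paper, the hydrogen member's reaction forwards and the methyl member's backwards add up to an exchange, whose energy is the hydrogen member's reaction energy less the methyl member's.

As the medium changes, the methyl member's reaction energy shifts by +1.1 kcal/mol, the hydrogen member's by +1.6 kcal/mol; the difference reads +1.8 kcal/mol in the gas phase and +2.3 kcal/mol in the conductor-like model of acetonitrile and so changes by 0.5 kcal/mol.

In this class, where 328 pairs of 315 reactions are counted, by size, reaction energies shift by 0.5 kcal/mol in the median and differences change by 0.4 kcal/mol; eight in ten differences change by no more than 0.7 kcal/mol; for the 225 pairs that can be ranked in the gas phase, the ranking in the conductor-like model of acetonitrile is the same in 216, reversed in none and too close to call in 9; this pair is one of the pairs counted for the class.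

Looking ahead to the next pair of this class, the difference in the gas phase serves as the estimate in the conductor-like model of acetonitrile, to within 0.7 kcal/mol eight times out of ten; the lower member stays the lower in 216 of 225 pairs that can be ranked; single reaction energies are shifted more, but less than twice as much: 0.5 kcal/mol against 0.4 kcal/mol in the median; the 0.7 kcal/mol reflects how the differences scatter, not how accurate the continuum model is.

For this pair the rule is off by 0.5 kcal/mol, a miss within the 0.7 kcal/mol that covers eight pairs in ten; the methyl member stays the lower member, in the gas phase and in the conductor-like model of acetonitrile.

How often such an estimate holds was counted on some computed cases of the class; for further cases it may hold less often.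

With the geometries unchanged, a better level, ωB97M-V/def2-TZVP, gives gas-phase reaction energies of -73.1 kcal/mol for the methyl member and -70.7 kcal/mol for the hydrogen member.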